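The nitrogen chain `COC(=O)C[N-:4]/[N+:5](C)=[N:9]/C` carries a methylene group bearing the ester on N4 and a methyl group on each of N5 and N9, while the alkyne `C[C:2]#[CH:8]` carries a methyl group on C2 and a hydrogen on C8. The step as drawn is `COC(=O)C[N-:4]/[N+:5](C)=[N:9]/C.C[C:2]#[CH:8]>>COC(=O)C[N:4]1[N:5](C)[N:9](C)[CH:8]=[C:2]1C`. As drawn, from left to right, this step is a 1,3-dipolar cycloaddition of an azimine to an alkyne. N9-C8 and N4-C2 form, N9-N5 drops to a single bond, and a ring of five atoms closes.

The forecaster judged azimines to be reactive dipoles with a small frontier-orbital gap. It expected only a mild inductive pull from the ester group on N4. The methyl group on C2 and the ester arm on N4 should raise the barrier, and bending the alkyne should cost some energy as well. The forecaster expected the overall change to be exothermic, with two new nitrogen-carbon sigma bonds replacing an alkyne pi bond and the charge separation of the dipole.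

Here the level is ωB97M-V/def2-TZVP//B3LYP-D3(BJ)/def2-SVP in the gas phase, energies are told in electronic energy and a barrier is measured from the separated molecules, save where something else is named. For the barrier itself, the calculation finds a barrier of 28.8 kcal/mol at ωB97M-V/def2-TZVP//B3LYP-D3(BJ)/def2-SVP in the gas phase, in electronic energy, above the separated molecules. The blind forecast of 14.0 kcal/mol for the barrier in electronic energy above the separated molecules at ωB97M-V/def2-TZVP//B3LYP-D3(BJ)/def2-SVP in the gas phase lies 14.8 kcal/mol under the calculated value.

Zero-point energy comes first and gives a barrier of 30.0 kcal/mol at ωB97M-V/def2-TZVP//B3LYP-D3(BJ)/def2-SVP in the gas phase, in electronic energy with zero-point energy, above the separated molecules. The next kind of energy yields a barrier of 29.4 kcal/mol at ωB97M-V/def2-TZVP//B3LYP-D3(BJ)/def2-SVP in the gas phase, in enthalpy, above the separated molecules. Beyond it stands a barrier of 41.3 kcal/mol at ωB97M-V/def2-TZVP//B3LYP-D3(BJ)/def2-SVP in the gas phase, in free energy (harmonic, 1 atm), above the separated molecules. The treatment of low modes after Grimme places each vibration's entropy between that of a harmonic oscillator and that of a free rotor, closer to the rotor the softer the vibration, while zero-point energy and enthalpy stay harmonic. With that treatment the calculation arrives at a barrier of 41.8 kcal/mol at ωB97M-V/def2-TZVP//B3LYP-D3(BJ)/def2-SVP in the gas phase, in free energy (low modes after Grimme, 1 atm), above the separated molecules. The change of standard state gives a barrier of 39.4 kcal/mol at ωB97M-V/def2-TZVP//B3LYP-D3(BJ)/def2-SVP in the gas phase, in free energy (harmonic, 1 M), above the separated molecules. Its counterpart with the treatment of low modes is a barrier of 39.9 kcal/mol at ωB97M-V/def2-TZVP//B3LYP-D3(BJ)/def2-SVP in the gas phase, in free energy (low modes after Grimme, 1 M), above the separated molecules.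

Turning to the level of theory, keeping the structures of the saddle point and of the minima on both sides as B3LYP-D3(BJ)/def2-SVP gave them, the barrier in electronic energy above the separated molecules in the gas phase is 22.9 kcal/mol at B3LYP-D3(BJ)/def2-SVP, 29.1 kcal/mol at B3LYP/6-31G(d), 25.2 kcal/mol at PBE0-D3(BJ)/def2-TZVP, 26.6 kcal/mol at ωB97X-D/def2-SVP and 28.8 kcal/mol at ωB97M-V/def2-TZVP. Against the level of the geometries, going from B3LYP-D3(BJ)/def2-SVP to B3LYP/6-31G(d)//B3LYP-D3(BJ)/def2-SVP, in electronic energy in the gas phase, raises the barrier, counted from the separated molecules, by 6.2 kcal/mol. In the same comparison, going from B3LYP-D3(BJ)/def2-SVP to ωB97X-D/def2-SVP//B3LYP-D3(BJ)/def2-SVP, in electronic energy in the gas phase, raises the barrier, counted from the separated molecules, by 3.7 kcal/mol. Likewise, going from B3LYP-D3(BJ)/def2-SVP to PBE0-D3(BJ)/def2-TZVP//B3LYP-D3(BJ)/def2-SVP, in electronic energy in the gas phase, raises the barrier, counted from the separated molecules, by 2.3 kcal/mol.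

The step leads to the product `COC(=O)CN1C(C)=CN(C)N1C`. The path shows a -45.5 kcal/mol reaction energy at ωB97M-V/def2-TZVP//B3LYP-D3(BJ)/def2-SVP in the gas phase, in electronic energy, between the minima at the two ends of the path. The same path shows a -43.4 kcal/mol reaction energy at B3LYP-D3(BJ)/def2-SVP in the gas phase, in electronic energy, between the minima at the two ends of the path. The step carries a -51.9 kcal/mol reaction energy at ωB97M-V/def2-TZVP//B3LYP-D3(BJ)/def2-SVP in the gas phase, in electronic energy, between the separate, relaxed molecules of the two sides. The blind forecast of -52.0 kcal/mol for the reaction energy in electronic energy between the separate, relaxed molecules of the two sides at ωB97M-V/def2-TZVP//B3LYP-D3(BJ)/def2-SVP in the gas phase lies 0.1 kcal/mol under the calculated value and counts as a hit.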